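`FC(F)(F)[C:9]#[N+:1][O-:7].COC(=O)O[CH:8]=[C:5](C)C`

One position changes in this series, the group on C8, and four groups are tried there: methoxycarbonyloxy, 3-furyl, trifluoroacetyl and oxazol-2-yl. Before any comparison can mean something, we have to know what stays the same. Take the methoxycarbonyloxy member as drawn: `FC(F)(F)[C:9]#[N+:1][O-:7].COC(=O)O[CH:8]=[C:5](C)C>>COC(=O)O[C@H:8]1[C:9](C(F)(F)F)=[N:1][O:7][C:5]1(C)C`. The partner `[O-][N+]#CC(F)(F)F` is common to all four reactions. The other three alkenes are `CC(C)=Cc1ccoc1`, `CC(C)=CC(=O)C(F)(F)F` and `CC(C)=Cc1ncco1`.

What happens to these structures? In each reaction, C9 bonds to C8 and O7 bonds to C5, so two bonds form and a new ring closes. That ring holds C8, C9, N1, O7 and C5. C8-C5 drops to a single bond, and C9-N1 drops from a triple to a double bond. C9 carries a trifluoromethyl group throughout, and C5 carries two methyl groups throughout. At the transition state of every member, the reacting atoms form a ring of five atoms.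

What, then, differs? Only the group on C8, and it stands directly on one of the reacting atoms. The drawn structures allow two groupings. By the atom attached to C8, the methoxycarbonyloxy group stands alone, joined through oxygen, while the other three are joined through carbon. By kind of group, the 3-furyl and oxazol-2-yl groups are both rings of five atoms. In the 3-furyl group, the attached ring carbon has two ring carbons as neighbours, and in the oxazol-2-yl group it sits between the ring oxygen and the ring nitrogen. The remaining two groups each contain a carbonyl. In the trifluoroacetyl group the carbonyl carbon is itself bonded to C8, and in the methoxycarbonyloxy group an oxygen stands between that carbon and C8.

Do these groupings show up in the barriers? A sceptic needs the convention before the values: the setting, unless another is named: electronic energy, ωB97M-V/def2-TZVP//B3LYP-D3(BJ)/def2-SVP, the gas phase, with a barrier measured from the separated molecules. Start with the oxygen-linked group and one of the rings: the barrier in electronic energy above the separated molecules at ωB97M-V/def2-TZVP//B3LYP-D3(BJ)/def2-SVP in the gas phase for the 3-furyl member, 11.6 kcal/mol, is lower than that for the methoxycarbonyloxy member, 12.7 kcal/mol. Now the two groups still open: the barrier in electronic energy above the separated molecules at ωB97M-V/def2-TZVP//B3LYP-D3(BJ)/def2-SVP in the gas phase for the trifluoroacetyl member, 11.8 kcal/mol, and that for the oxazol-2-yl member, 11.8 kcal/mol, are about the same. Across all four members the calculation finds a range of 1.1 kcal/mol between the lowest and the highest value of the barrier in electronic energy above the separated molecules at ωB97M-V/def2-TZVP//B3LYP-D3(BJ)/def2-SVP in the gas phase in the series.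

Which other quantity changes from member to member? One at a time, and the energy of the whole reaction comes up for inspection now. How far below the separated reactants does each product lie? In rising order of the reaction energy in electronic energy between the separate, relaxed molecules of the two sides at ωB97M-V/def2-TZVP//B3LYP-D3(BJ)/def2-SVP in the gas phase: the 3-furyl member, -58.4 kcal/mol, and the methoxycarbonyloxy member, -57.7 kcal/mol, about the same; the oxazol-2-yl member, -55.2 kcal/mol; the trifluoroacetyl member, -51.6 kcal/mol.

The next questions concern the saddle point itself, and they need a definition: bond orders are Wiberg bond orders in the IAO basis and charges are IAO charges, at B3LYP-D3(BJ)/def2-SVP. Where on the path does that point stand? The transition state is early in all four members.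

How far has each new bond come, member by member? For the oxygen-linked group, C9-C8 has covered 29% of the way to its product bond order at the transition state of the methoxycarbonyloxy member, and O7-C5 has covered 20% of the way to its product bond order. Turning to the furan ring, C9-C8 has covered 29% of the way to its product bond order at the transition state of the 3-furyl member, and O7-C5 has covered 20% of the way to its product bond order. With the carbonyl carbon attached to C8, C9-C8 has covered 27% of the way to its product bond order at the transition state of the trifluoroacetyl member, and O7-C5 has covered 24% of the way to its product bond order. Finally, for the oxazole ring, C9-C8 has covered 29% of the way to its product bond order at the transition state of the oxazol-2-yl member, and O7-C5 has covered 22% of the way to its product bond order.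

That leaves the charges, and here the members are the contrast, each set against the others. The varied group stands on C8. What charge does that atom carry at the transition state? In rising order of the charge on C8 at the transition state: the trifluoroacetyl member, -0.24 e; the oxazol-2-yl member, -0.20 e; the 3-furyl member, -0.16 e; the methoxycarbonyloxy member, 0.02 e.

The atoms across the forming ring deserve the same check. C5 is the other alkene carbon, the one that meets O7. There the structures carry a charge of 0.06 e on C5 at the transition state of the methoxycarbonyloxy member, a charge of 0.09 e on C5 at the transition state of the 3-furyl member and a charge of 0.14 e on C5 at the transition state of the trifluoroacetyl member, and the oxazole ring brings a charge of 0.11 e on C5 at the transition state of the oxazol-2-yl member. C9 is the atom that meets C8. What charge does C9 carry? The oxygen-linked group comes with a charge of -0.07 e on C9 at the transition state of the methoxycarbonyloxy member, the furan ring with a charge of -0.05 e on C9 at the transition state of the 3-furyl member, the trifluoroacetyl group with a charge of -0.03 e on C9 at the transition state of the trifluoroacetyl member, and the oxazole ring with a charge of -0.04 e on C9 at the transition state of the oxazol-2-yl member.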